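`CC[C:7]#[C:1]CC.C[BH:4]C`

Question: what changes at the reacting atoms of this step, and where does the step stand within its class? Each carbon of the triple bond, C7 and C1, carries an ethyl group, and B4 carries two methyl groups and the hydrogen H4: `CC[C:7]#[C:1]CC.C[BH:4]C>>CC/[C:7](=[CH:1]\CC)[B:4](C)C`. The step drawn here, read from left to right, is a hydroboration of an alkyne by a free monomeric borane, boron and hydrogen adding to one side over four centres. On the left stand two molecules: the alkyne `CC[C:7]#[C:1]CC`, symmetrical about its triple bond, and dimethylborane `C[BH:4]C`, with boron bonded to three atoms. On the right stands one molecule, the alkene `CC/[CH:1]=[C:7](\CC)[B:4](C)C`, with a dimethylboryl group on one alkene carbon. New on the product side are C7-B4 and C1-H4, and B4-H4 is gone. C7-C1, triple in the alkyne, is a double bond in the product. C7 bears one ethyl group and B4; C1 bears the other ethyl group and the former H4. The two ethyl groups stand cis across the double bond, and so do B4 and H4. The two levels differ in how the energy is computed, not in the structures: the geometries are those of B3LYP-D3(BJ)/def2-SVP; electronic energies in the gas phase are used throughout; a reaction energy is the difference between the separate, relaxed molecules of the two sides. From B3LYP/def2-SVP to B3LYP-D3(BJ)/def2-SVP this step's reaction energy goes from -39.9 kcal/mol to -47.9 kcal/mol, a shift of -8.0 kcal/mol. Within the class, over 104 counted steps, the shift has a median of -5.3 kcal/mol, eight of ten from -8.0 kcal/mol to -4.2 kcal/mol; this step is among those counted and lies at the lower end of that span. Given a further step of the class, the reaction energy at B3LYP-D3(BJ)/def2-SVP is estimated as the one at B3LYP/def2-SVP less 5.3 kcal/mol, allowing 2.7 kcal/mol (how far that span reaches from its median); such a margin covers the move from one level to the other and says nothing of the error left at the second. This step by the rule: -39.9 kcal/mol less 5.3 kcal/mol comes to -45.2 kcal/mol; the calculation at B3LYP-D3(BJ)/def2-SVP has -47.9 kcal/mol; the difference, 2.7 kcal/mol, is inside the margin.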